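The bonds to be made and broken are read from the reaction as drawn: `COC(=O)[c:5]1c(=O)o[cH:1][cH:2][cH:3]1.O=C(C(F)(F)F)[CH:9]=[CH2:6]>>COC(=O)[C@@:5]12C(=O)O[C@@H:1]([CH:2]=[CH:3]1)[CH2:6][C@H:9]2C(=O)C(F)(F)F`. The step drawn here, read from left to right, is a Diels-Alder reaction of a 2-pyrone with an alkene. The left side holds two molecules. The first is a six-membered unsaturated lactone. Its ring runs from C5 through the lactone carbonyl carbon and the ring oxygen to C1, and on through C2 and C3 back to C5, with double bonds drawn at C5-C3 and C2-C1. The second is a vinyl ketone with a trifluoromethyl group on its carbonyl carbon, and its alkene is C9-C6. Two bonds are new on the product side: C5-C9 and C1-C6. No pair of atoms bonded on the left stands unbonded on the right. C5-C3 drops to a single bond, C2-C1 drops to a single bond, C9-C6 drops to a single bond, and C3-C2 rises to a double bond. C5 bears a methyl ester group beside the lactone carbonyl carbon and has no hydrogen. C1 bears the ring oxygen and one hydrogen. C9 bears the trifluoroacetyl group and one hydrogen, and C6 is a methylene end. The product is a bicycle with C5 and C1 as bridgeheads, joined by three two-atom bridges: the lactone unit, C3-C2 and C9-C6. The geometries come from B3LYP-D3(BJ)/def2-SVP and stay the same at both levels; by reaction energy is meant the difference between the separate, relaxed molecules of the two sides; all energies are electronic energies in the gas phase. The reaction energy of this step is -25.9 kcal/mol at B3LYP-D3(BJ)/def2-SVP, -17.6 kcal/mol at B3LYP-D3(BJ)/def2-TZVP; that is a shift of +8.3 kcal/mol. Among the 317 steps counted for this class, the shift has a median of +7.0 kcal/mol, eight of ten from +6.2 kcal/mol to +8.4 kcal/mol; among those counted, this step lies inside that span. For a further step of this class, the estimate of the reaction energy at B3LYP-D3(BJ)/def2-TZVP is the value at B3LYP-D3(BJ)/def2-SVP plus 7.0 kcal/mol, usually to within 1.4 kcal/mol, that span's farthest reach from its median; that margin is on the change of level alone. For this step the rule yields -25.9 kcal/mol plus 7.0 kcal/mol, that is -18.9 kcal/mol, against -17.6 kcal/mol at B3LYP-D3(BJ)/def2-TZVP; the difference, 1.3 kcal/mol, is inside the margin.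

How often such an estimate holds was counted on some computed cases of the class; for further cases it may hold less often.

For steps of this kind the more reliable ωB97M-V/def2-TZVP puts the reaction energy about 12 kcal/mol lower than B3LYP-D3(BJ)/def2-TZVP does, which would make it about -30 kcal/mol for this step.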